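Let us look at what stands on the board: `c1(F)cc(F)cc(F)c1-c1n(-c2cccc(c2)Cl)c(=O)c(n[c:7]1[Cl:2])-n1cccn1.c1cn[n-:3]c1>>c1c(Cl)cccc1-n1c([c:7](nc(c1=O)-n1nccc1)-[n:3]1nccc1)-c1c(F)cc(cc1F)F.[Cl-:2]`. C7 sits in a six-membered ring with two nitrogens, and it bears Cl2. One neighbour of C7 is a ring nitrogen with no substituent, and the other is a ring carbon bearing the trifluorophenyl group. Beyond that nitrogen we find a ring carbon bearing a pyrazolyl group, then the carbonyl carbon. The second ring nitrogen bears a chlorophenyl group. N3 is the anionic nitrogen of the pyrazolide. C7-N3 forms and C7-Cl2 breaks.

The step is an attack of an anionic nucleophile on a halogen-bearing aromatic carbon.

The forecaster reasoned that attack at C7 would push charge mainly onto the neighbouring carbon with the trifluorophenyl group. The forecaster judged that this poor delocalisation would favour a concerted displacement. It pictured a tight transition state resembling the addition adduct. It expected C7-N3 to be substantially formed and C7-Cl2 to be clearly stretched. The forecaster reasoned that ion-dipole attraction between the partners would add to the barrier. It reasoned as well that an anionic attack with a good leaving group would pull the barrier the other way.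

Now to the structures themselves, beginning with the reactant. The optimised structure shows C7-Cl2 measuring 1.74 Å at the path's reactant end. Moving on to the saddle point, the computation returns C7-N3 at 1.84 Å and C7-Cl2 at 1.78 Å in the transition state. The guess of 1.85 Å for C7-N3 proved 0.01 Å too long. For the bond to chlorine, the guess of 2.10 Å for C7-Cl2 ended up 0.32 Å too long.

How far has each bond changed? We need one convention here: the charges and the Wiberg bond orders are from GFN2-xTB. The saddle point carries a bond order of 0.51 for C7-N3 at the transition state and a bond order of 0.92 for C7-Cl2. In the product we see C7-N3 measuring 1.42 Å at the path's product end.

Which partner gives electrons? The pyrazolide has given up charge at the saddle point, and the substrate has taken up charge at the transition state.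

Now we can ask about energy. Both energies and geometries were taken from the neural network potential OrbMol v2. For everything that comes next, barriers start from the two partners' complex, in gas-phase electronic energy, except where stated.

How high is the step? The calculation gives a barrier of 27.6 kcal/mol. The blind forecast of 13.0 kcal/mol for the barrier proved 14.6 kcal/mol too low. The path was followed from a single initial conformer.

Where does the step end? On the product side we have a reaction energy that comes to -32.9 kcal/mol from one end of the path to the other, with the products together as one complex. The potential approximates ωB97M-V/def2-TZVPD. A correction fitted to DFT on like steps lowered the energy of the saddle point by three tenths of a kcal/mol.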